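For the step below, how high is the barrier, how long are the two forming bonds at the transition state, and what does that transition state look like?

The forecaster could see the structures, the bonds that change, the level and the medium; it could see no number of the calculation. The step as drawn is `c1ccc([N-:7][N+:2]#[CH:8])cc1.c1coc(C[C:6]#[CH:4])n1>>c1ccc(-[n:7]2[n:2][cH:8][c:6](Cc3ncco3)[cH:4]2)cc1`. As drawn, from left to right, this step is a 1,3-dipolar cycloaddition of a nitrile imine to an alkyne. Partner A is `[CH:8]#[N+:2][N-:7]c1ccccc1`, which bears N2, N7 and C8, and partner B is `[CH:4]#[C:6]Cc1ncco1`, which bears C4 and C6.

In the drawing, partner A carries the phenyl ring on N7 and a hydrogen on C8, with N2 between them. In partner B, C6 and C4 are joined by the triple bond. C4 is the terminal carbon, and C6 carries a methylene link to the oxazole ring. Two bonds form, C8-C6 and N7-C4. The product holds a five-membered ring with two nitrogens side by side, and the phenyl ring and the methylene link stay on it as substituents.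

The forecaster reasoned that the methylene link would keep the oxazole ring out of conjugation with the triple bond. It expected partner B to behave like an unactivated, monosubstituted acetylene. The forecaster judged partner A to be a high-lying, reactive dipole. The forecaster inferred the size of the barrier from that pairing of an unactivated alkyne with a reactive dipole. The forecaster thought C8 the more nucleophilic end of partner A. It expected the phenyl ring on N7 to retard bonding slightly at that end. It argued that the forming C8-C6 bond should therefore be the shorter of the two at the transition state. The forecaster reasoned that the new ring would become a pyrazole and make the step strongly exothermic. It concluded that the transition state should come early, with both forming bonds still long.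

Energies come next. What follows is electronic energy at ωB97M-V/def2-TZVP on geometries from B3LYP-D3(BJ)/def2-SVP in the gas phase, with each barrier counted from the separated molecules, wherever nothing else is named. Across the whole step the calculation gives a -110.6 kcal/mol reaction energy at ωB97M-V/def2-TZVP//B3LYP-D3(BJ)/def2-SVP in the gas phase, in electronic energy, between the separate, relaxed molecules of the two sides. The climb to the saddle point divides into distortion and interaction: the 10.7 kcal/mol of electronic energy to distort partner A, the 6.4 kcal/mol of electronic energy to distort partner B and the electronic interaction energy of -13.9 kcal/mol between them add up to the barrier of 3.2 kcal/mol in electronic energy above the separated molecules at B3LYP-D3(BJ)/def2-SVP in the gas phase. The electronic distortion energy of partner A at B3LYP-D3(BJ)/def2-SVP in the gas phase, 10.7 kcal/mol, is larger than that of partner B, 6.4 kcal/mol. The barrier in question comes out as a barrier of 7.3 kcal/mol at ωB97M-V/def2-TZVP//B3LYP-D3(BJ)/def2-SVP in the gas phase, in electronic energy, above the separated molecules, and the blind forecast of 9.0 kcal/mol for the barrier in electronic energy above the separated molecules at ωB97M-V/def2-TZVP//B3LYP-D3(BJ)/def2-SVP in the gas phase turned out 1.7 kcal/mol too high, which counts as a hit.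

The saddle point itself is the next matter. Its optimised structure has a C8-C6 distance of 2.27 Å at the transition state, and the forecast of 2.22 Å for C8-C6 turned out 0.05 Å too short, which counts as a hit. The other forming bond shows an N7-C4 distance of 2.47 Å; the forecast of 2.40 Å for N7-C4 turned out 0.07 Å too short, which counts as a hit. The finished ring has a C8-C6 distance of 1.42 Å at the product end of the path and an N7-C4 distance of 1.37 Å.

The last part of the question concerns the look of the saddle point. The charges are IAO charges and the bond orders are of Wiberg's kind, in the IAO basis, at B3LYP-D3(BJ)/def2-SVP. The forming bonds stand at a bond order of 0.24 for C8-C6 at the transition state and a bond order of 0.18 for N7-C4. Two bonds inside the partners stand at a bond order of 2.15 for C8-N2 and a bond order of 2.63 for C6-C4. C8-C6 has made 19% of its change in bond order, and N7-C4 has made 14% of its change in bond order. The two forming bonds have made 16% of their change in bond order on average. C8-C6 and N7-C4 are about equally far along at the transition state, with a synchronicity of 0.86 at the transition state. Along the path the bonds change in one stage. The blind forecast that the transition state would be early holds: the saddle point is early.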